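`C[C:3](C#N)=[N+:2]=[N-:6].Cl[C:5]#[CH:1]`

The diazo carbon C3 of `C[C:3](C#N)=[N+:2]=[N-:6]` carries a methyl group and a cyano group. It is bonded to N2, which is bonded in turn to the terminal nitrogen N6. As drawn, N2 bears the formal positive charge and N6 the formal negative one. The partner is the alkyne `Cl[C:5]#[CH:1]`: C5 carries the chlorine and C1 carries the hydrogen.

What do these two molecules make? The step as drawn is `C[C:3](C#N)=[N+:2]=[N-:6].Cl[C:5]#[CH:1]>>C[C@:3]1(C#N)[N:2]=[N:6][CH:1]=[C:5]1Cl`. The product `C[C@:3]1(C#N)[N:2]=[N:6][CH:1]=[C:5]1Cl` holds a ring of five atoms, and the order around it is C3, N2, N6, C1, C5. Nothing leaves: every atom of both partners stands in the product.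

Which bonds change? Two new bonds form, C3-C5 and N6-C1, and they form in the same step. The carbon bearing the chlorine joins the carbon bearing the methyl and cyano groups, and the carbon bearing the hydrogen joins the terminal nitrogen. C3-N2 drops to a single bond, and C5-C1 drops to a double bond. N2-N6 stands as a double bond in both drawings.

What becomes of the substituents? C3 keeps its methyl and cyano groups and ends with four different neighbours: these two groups, N2 and C5. It is a stereocentre in the product. C5 keeps its chlorine and C1 keeps its hydrogen, and these two carbons are joined by the ring's carbon-carbon double bond. N2 and N6 carry no formal charge in the product.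

What shape does the path pass through? At the saddle point, the reacting atoms form a ring of five atoms.

Energies are electronic, at B3LYP-D3(BJ)/def2-SVP; the barrier is counted from the complex of the two partners; each number in a solvent rests on single points at the gas-phase geometries and is set against the gas phase; 0.5 kcal/mol or less counts as about the same. For this saddle point the calculation gives a barrier of 18.1 kcal/mol in the gas phase.

With the conductor-like model, acetonitrile raises the barrier by 1.1 kcal/mol; toluene raises it by 0.6 kcal/mol. With SMD, acetonitrile raises the barrier by 0.5 kcal/mol; toluene raises it by 0.2 kcal/mol: both count as about the same as in the gas phase. The two continuum models part most for acetonitrile: SMD gives a barrier 0.6 kcal/mol lower than the conductor-like model.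

By charge is meant the IAO charge. The labelled atoms are C3, N2, N6, C1 and C5 as drawn, and at them C3-C5 and N6-C1 form, C3-N2 drops to a single bond and C5-C1 drops to a double bond. The labelled atoms bear 0.23 e less charge, whatever its sign, at the transition state than at the reactant end of the path. In every 100 steps computed alike whose labelled atoms bear over 0.10 e less charge, signs aside, at the transition state, acetonitrile in the conductor-like model lowers the barrier in 31, raises it in 33 and leaves it about the same in 36: this step belongs to the 33 with the higher barrier; in SMD acetonitrile leaves this step's barrier about the same.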